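Cyanomethyl member: `C[C:7]#[N+:4][C-:3](CC#N)[CH:2]=[CH2:5]>>C[C:7]1=[N:4][C:3](CC#N)=[CH:2][CH2:5]1`

Methoxy member: `CO[C-:3]([CH:2]=[CH2:5])[N+:4]#[C:7]C>>CO[C:3]1=[CH:2][CH2:5][C:7](C)=[N:4]1`

As drawn, from left to right, either reaction is a 1,5-electrocyclisation of a C-vinyl nitrile ylide.

Same core in the cyanomethyl member and the methoxy member: an open chain of five atoms. Terminal methylene C5 is double-bonded to C2, C2 is bonded to C3, C3 to N4, and N4 is triple-bonded to C7, which carries a methyl group. Formal charges: negative on C3, positive on N4. The chain closes at its ends: C7-C5 forms, and no bond breaks. In the same step, C3-C2 rises to a double bond and C2-C5 drops to a single bond. The one change sits on C3: a cyanomethyl group in the cyanomethyl member, a methoxy group in the methoxy member. C3 is neither end of the new bond; it stands one atom away from each end, through C2 to C5 and through N4 to C7. Each product is a neutral five-membered ring with one nitrogen. Drawn there: a double bond between N4 and C7, a methylene at C5, and the group on C3.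

The numbers compared are electronic energies at B3LYP-D3(BJ)/def2-SVP; no structure is optimised anew in the solvent model: the geometries are the gas-phase ones; which barrier is the lower is said only for gaps over 1.0 kcal/mol; either member's barrier starts from the reactant at its lowest located minimum.

The cyanomethyl member comes to a barrier of 13.1 kcal/mol in the gas phase, the methoxy member to one of 10.1 kcal/mol; between the two lies a gap of 3.0 kcal/mol, the methoxy member being the lower.

In a conductor-like polarizable continuum model of acetonitrile the calculation gives 12.5 kcal/mol for the cyanomethyl member and 9.9 kcal/mol for the methoxy member; the methoxy member's is the lower by 2.6 kcal/mol.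

With the change of medium the cyanomethyl member's barrier moves by -0.6 kcal/mol and the methoxy member's by -0.2 kcal/mol; the methoxy member's barrier less the cyanomethyl member's makes a gap of -3.0 kcal/mol before the change and of -2.6 kcal/mol after, a move of 0.4 kcal/mol.

With 112 pairs of 98 reactions of this class counted, a barrier's move has a median size of 0.3 kcal/mol, a gap's move one of 0.3 kcal/mol, and eight of ten gaps move by no more than 0.5 kcal/mol; the order that is called in the gas phase, in 57 pairs, stands in the conductor-like model of acetonitrile in 48, is turned round in none and is too close to call in 9; this pair is one of those counted.

As for a further pair of this class, carry the gap over from the gas phase to the conductor-like model of acetonitrile unchanged and allow 0.5 kcal/mol, which covers eight cases of ten; the barriers themselves move no further in this class: 0.3 kcal/mol in the median against 0.3 kcal/mol; these numbers leave aside how near the continuum model comes to the truth.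

Here the gap moves by 0.4 kcal/mol and so lies within the 0.5 kcal/mol that eight of ten keep; the order of the two holds, with the methoxy member the lower in the gas phase as in the conductor-like model of acetonitrile.

How often such an estimate holds was counted on some computed cases of the class; for further cases it may hold less often.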